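`C[N:4]=[N+:1]=[N-:7].CC(C)[C:9]1=[CH:3]CCC1`

A methyl group on N4 and an isopropyl group on C9 are what the drawing places at the reacting atoms of `C[N:4]=[N+:1]=[N-:7].CC(C)[C:9]1=[CH:3]CCC1>>CC(C)[C@@:9]12CCC[C@@H:3]1[N:7]=[N:1][N:4]2C`.

As drawn, from left to right, this step is a 1,3-dipolar cycloaddition of an azide to an alkene.

What is each molecule? One is methyl azide, a chain of three nitrogens, N4, N1 and N7, with the methyl group at the N4 end, a formal plus charge on N1 and a formal minus charge on N7. The other is a cyclopentene, with five carbons in its ring and the double bond C9-C3 inside that ring. C9 carries the isopropyl group and a ring methylene; C3 carries one hydrogen and a ring methylene.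

Which bonds change? Two bonds form, N4-C9 and N7-C3. C9-C3 drops to a single bond, and N4-N1 drops to a single bond.

What does the product look like? It is bicyclic: a new ring of five atoms, C9, C3, N7, N1 and N4, shares the C9-C3 edge with the carbon ring, and N1 and N7 are joined by a double bond. C9 bears no hydrogen and C3 bears one. The product has no formal charges.

Every barrier here is an electronic energy at B3LYP-D3(BJ)/def2-SVP; a barrier is counted from the separated molecules; the geometries are those optimised in the gas phase, and a solvent model enters by single-point energies on them. For this step the calculation gives a barrier of 13.1 kcal/mol in a conductor-like polarizable continuum model of acetonitrile and of 12.2 kcal/mol in the SMD (solvation model based on density) continuum model of acetonitrile; that makes a shift of -0.9 kcal/mol. Taking the 647 counted steps of the class together, the barrier shifts by a median of -1.4 kcal/mol, in eight of ten steps by -1.7 kcal/mol to -1.0 kcal/mol; this step, itself counted, lies above that span. For a further step that belongs to this class, take 1.4 kcal/mol off its barrier in the conductor-like model of acetonitrile to estimate the one in the SMD model of acetonitrile; the margin on that is 0.4 kcal/mol (so far does the span reach from its median); such a margin leaves each model's own error aside. This step's barrier by the rule is 13.1 kcal/mol less 1.4 kcal/mol, which is 11.7 kcal/mol; computed in the SMD model of acetonitrile, the barrier is 12.2 kcal/mol; the two lie 0.5 kcal/mol apart, outside the margin; without the 1.4 kcal/mol of the rule the gap is 0.9 kcal/mol.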